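`CO[C:3]1=[CH:9][C@H:6](c2ccccc2)[N:1]=[N:2][CH2:5]1`

Reading the drawing first, for my own use later. C6 carries the phenyl group and one hydrogen, and it is bonded to N1 and C9. C5 is a ring methylene, bonded to N2 and C3. C3 carries the methoxy group and has its double bond to C9, which holds one hydrogen. The reactant's other ring has six atoms, two of them nitrogen, and those two are joined by a double bond. Each nitrogen has one carbon neighbour: N1 has the phenyl-bearing C6, and N2 has the methylene C5.

The step as drawn: `CO[C:3]1=[CH:9][C@H:6](c2ccccc2)[N:1]=[N:2][CH2:5]1>>CO[C:3](/[CH:9]=[CH:6]/c1ccccc1)=[CH2:5].[N:1]#[N:2]`

The step drawn here, read from left to right, is a retro-Diels-Alder loss of dinitrogen from a 3,6-dihydropyridazine to a diene.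

Reading the two sides against each other, two bonds break, C6-N1 and C5-N2. N1 and N2 leave as dinitrogen, so the drawn double bond N2-N1 ends up triple. The carbon chain that stays runs C5, C3, C9, C6. C3-C5 rises to a double bond, C6-C9 rises to a double bond, and C9-C3 drops to a single bond. The methoxy group stays on C3 and the phenyl group stays on C6. C5 becomes the methylene end of the diene, and C6 its other end. The only ring left on the carbon side is the phenyl ring.

Conventions for these notes: unless the sentence names something else, read every energy as electronic energy at B3LYP-D3(BJ)/def2-SVP in the gas phase and every barrier as measured from the minimum at the reactant end of the path. Second convention: the charges are IAO charges and the bond orders are of Wiberg's kind, in the IAO basis.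

The bonds to watch along the path are C6-N1 and C5-N2. Where does the transition state lie? The transition state lies at 29% of the stretch of the path in which the bonds change. Look there at C6-N1 and C5-N2: the point at 29% of the stretch of the path in which the bonds change has an electronic energy at B3LYP-D3(BJ)/def2-SVP in the gas phase of 8.3 kcal/mol above the minimum at the reactant end of the path, with 1.93 Å for C6-N1 (bond order 0.52), 1.72 Å for C5-N2 (0.69).

How high is the climb to that saddle point? In the calculation the climb comes out as a barrier of 8.3 kcal/mol in electronic energy above the minimum at the reactant end of the path at B3LYP-D3(BJ)/def2-SVP in the gas phase. Right beside it stands a barrier of 12.9 kcal/mol in electronic energy above the minimum at the reactant end of the path at ωB97M-V/def2-TZVP//B3LYP-D3(BJ)/def2-SVP in the gas phase.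

How far have the two breaking bonds come at the transition state? The two breaking bonds have made 36% of their change in bond order at the transition state, on average: by that measure (under 40% early, over 60% late) it is early; where it lies on the way, in per cent of the stretch, is another measure. The path runs in one stage.

Now C6-N1 and C5-N2 again: the point at 96% of the stretch of the path in which the bonds change has an electronic energy at B3LYP-D3(BJ)/def2-SVP in the gas phase of 22.3 kcal/mol below the minimum at the reactant end of the path, with 2.51 Å for C6-N1 (bond order 0.05), 2.52 Å for C5-N2 (0.06). The point at 96% of that stretch is not the path's end: its energy stands 11.4 kcal/mol above the minimum at the product end of the path. The calculation gives a reaction energy that comes to -33.7 kcal/mol in electronic energy between the minima at the two ends of the path at B3LYP-D3(BJ)/def2-SVP in the gas phase.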